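`c1ccc([N+:5](=[CH2:7])[O-:4])cc1.C[C:3]#[C:2]Br>>C[C:3]1=[C:2](Br)[O:4][N:5](c2ccccc2)[CH2:7]1`

`CC[N+:5](=[CH2:7])[O-:4].C[C:3]#[C:2]Br>>CC[N:5]1[CH2:7][C:3](C)=[C:2](Br)[O:4]1`

As drawn, from left to right, either reaction is a 1,3-dipolar cycloaddition of a nitrone to an alkyne.

Both the phenyl member and the ethyl member start from the same alkyne, a three-carbon chain with a methyl group on C3 and a bromine on C2. Both also have the same working part in the nitrone: a methylene carbon, C7, double-bonded to a positively charged nitrogen, N5, which also carries a negatively charged oxygen, O4. As a chemist, I read the drawing by its two ends. C7-C3 forms at one end of the nitrone, and O4-C2 forms at the other. No bond breaks outright: C7-N5 drops to a single bond, and C3-C2 drops to a double bond. The one thing changed is the group on N5, a phenyl ring in the phenyl member and an ethyl chain in the ethyl member. That group sits on the middle atom of the nitrone, one bond away from C7 and one bond away from O4, the two atoms that take up the new bonds. N5 forms no new bond itself. Each product has a five-membered ring, closed through O4, N5, C7, C3 and C2, with a carbon-carbon double bond between C2 and C3. The bromine stays on C2, the methyl group stays on C3, and the phenyl or ethyl group stays on N5.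

One set of geometries, from B3LYP-D3(BJ)/def2-SVP, serves both levels; which barrier is the lower is said only for gaps over 1.0 kcal/mol; both members' barriers are counted from the separated molecules; the barriers are given in electronic energy, in the gas phase. At M06-2X/def2-TZVP, the phenyl member has a barrier of 13.0 kcal/mol and the ethyl member one of 16.1 kcal/mol: the phenyl member has the lower barrier, by 3.1 kcal/mol. For the phenyl member the barrier at ωB97M-V/def2-TZVP is 11.6 kcal/mol, for the ethyl member it is 14.9 kcal/mol: the two lie 3.3 kcal/mol apart, and the phenyl member has the lower barrier. The phenyl member's barrier moves by -1.4 kcal/mol from M06-2X/def2-TZVP to ωB97M-V/def2-TZVP, the ethyl member's by -1.2 kcal/mol: the gap (the ethyl member's barrier less the phenyl member's) goes from +3.1 kcal/mol to +3.3 kcal/mol and so moves by 0.2 kcal/mol. With 292 pairs of 296 reactions of this class counted, the same change of level moves a barrier by 1.2 kcal/mol in the median and a pair's gap by 0.2 kcal/mol, sizes without sign; eight of ten gaps move by 0.3 kcal/mol or less; where the gap is called at M06-2X/def2-TZVP, in 196 pairs, the order holds at ωB97M-V/def2-TZVP in 182, turns in none and is too close to call in 14; this pair is one of those counted. For a further pair of this class, the gap at ωB97M-V/def2-TZVP is estimated as the gap at M06-2X/def2-TZVP, plus or minus 0.3 kcal/mol in eight cases of ten; against a gap's 0.2 kcal/mol, a barrier's own median move is 1.2 kcal/mol: twice as much or more; what is counted is what the change of level does to a pair's gap, not the error of either level. For this pair the gap's move is 0.2 kcal/mol: within the 0.3 kcal/mol that covers eight cases of ten; the phenyl member has the lower barrier at M06-2X/def2-TZVP and at ωB97M-V/def2-TZVP alike: the order holds.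

How often such an estimate holds was counted on some computed cases of the class; for further cases it may hold less often.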